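Bonds to make and break, reading `C[C:6](C)([CH:4](C(F)(F)F)C(F)(F)F)[N+:8](C)(C)[O-:3]>>C[C:6](C)=[C:4](C(F)(F)F)C(F)(F)F.C[N:8](C)[OH:3]` from left to right: H4-O3 forms, H4-C4 breaks, C6-N8 breaks.

The step drawn here, read from left to right, is a Cope elimination.

The left side is one molecule, `C[C:6](C)([CH:4](C(F)(F)F)C(F)(F)F)[N+:8](C)(C)[O-:3]`, an amine oxide. N8 carries a formal positive charge and has four partners: O3, two methyl groups and C6. O3 carries the matching formal negative charge and has N8 as its one partner. C6 holds N8, C4 and two methyl groups. C4 holds C6, H4 and two trifluoromethyl groups. C4 and C6 are directly bonded, with H4 on the one and N8 on the other. H4 passes from C4 to O3, an atom of the same molecule.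

The right side is two separate molecules. The carbon fragment is the alkene `C[C:6](C)=[C:4](C(F)(F)F)C(F)(F)F`, in which C4-C6 rises to a double bond. The C6 end of that alkene bears two methyl groups, the C4 end two trifluoromethyl groups, and neither alkene carbon bears a hydrogen. The nitrogen fragment is dimethylhydroxylamine, `C[N:8](C)[OH:3]`: N8 has two methyl groups and O3 as partners, and O3 now bears the former H4. Both formal charges are gone, with N8 and O3 neutral in this product.

The two levels differ in how the energy is computed, not in the structures: the geometries are those of B3LYP-D3(BJ)/def2-SVP; all energies are electronic energies in the gas phase; by reaction energy is meant the difference between the separate, relaxed molecules of the two sides. At B3LYP-D3(BJ)/def2-SVP this step's reaction energy is 0.6 kcal/mol; at B3LYP-D3(BJ)/def2-TZVP it is -5.9 kcal/mol: the reaction energy shifts by -6.5 kcal/mol; the reaction energy's sign turns between the two levels. Within the class, over 81 counted steps, shifts run from -4.4 kcal/mol to -2.0 kcal/mol in eight cases of ten, with a median of -3.1 kcal/mol; this step is not among those counted; it lies under that span. With a further step of this class in hand, take 3.1 kcal/mol off the value at B3LYP-D3(BJ)/def2-SVP, and the result estimates that step's reaction energy at B3LYP-D3(BJ)/def2-TZVP, give or take 1.3 kcal/mol, that span's farthest reach from its median; the margin tells how well the one level can stand in for the other in this class, not how accurate either is. Applied to this step, the rule turns 0.6 kcal/mol into -2.5 kcal/mol (less 3.1 kcal/mol); the calculation at B3LYP-D3(BJ)/def2-TZVP has -5.9 kcal/mol; the two values lie 3.4 kcal/mol apart, outside the margin; taken over unchanged, the value at B3LYP-D3(BJ)/def2-SVP would lie 6.5 kcal/mol from the one at B3LYP-D3(BJ)/def2-TZVP.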